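`C[Si](C)(C)[C@@H:3]1[C:9](=O)[CH:7]=[C:6]1c1ccncc1`

Reading the drawing as a synthetic chemist would, I start with what hangs on the four-membered ring. C3 carries a trimethylsilyl group and one hydrogen, C6 carries a pyridyl group, C7 carries one hydrogen, and C9 is the ketone carbon. C3 is bonded to both C9 and C6, and the ring double bond lies between C6 and C7. So the carbon with the silyl group is joined directly to the ketone carbon and to the carbon with the pyridyl group.

The step as drawn is `C[Si](C)(C)[C@@H:3]1[C:9](=O)[CH:7]=[C:6]1c1ccncc1>>C[Si](C)(C)/[CH:3]=[C:6](/c1ccncc1)[CH:7]=[C:9]=O`. The step drawn here, read from left to right, is an electrocyclic ring opening of a cyclobutenone to a vinylketene.

C9-C3 breaks. On the right-hand side the ring is gone, and an open chain runs from C3 through C6 and C7 to C9. C6-C3 rises to a double bond, C7-C6 drops to a single bond and C9-C7 rises to a double bond. The silyl group stays on C3, the pyridyl group stays on C6 and the oxygen stays on C9.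

From these structures the forecaster reasoned that the silyl group should ease the break at C3 because it would support electron-deficient character there, a premise that is probably mistaken, since silicon mainly stabilises negative charge on its own carbon and positive charge on the β carbon. It expected the pyridyl group to help the transition state through conjugation, though less than a donor aryl group would. The forecaster reasoned that the barrier should come out somewhat under that of the unsubstituted ring. The forecaster reasoned that losing the four-membered ring would be the main driving force, so the transition state should be early. It pictured bond breaking and twisting running continuously through one transition state, so the path should have a single stage.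

Now to the calculation. The level is B3LYP-D3(BJ)/def2-SVP in the gas phase and the energies are given in electronic energy, unless something else is named; a barrier is counted from the minimum at the reactant end of the path. Bond orders are Wiberg bond orders in the IAO basis.

The bond to read along the path is C9-C3: 23% into the stretch of the path in which the bonds change, the electronic energy at B3LYP-D3(BJ)/def2-SVP in the gas phase stands at 14.1 kcal/mol above the minimum at the reactant end of the path; C9-C3 is 1.84 Å long (bond order 0.72).

Where does the transition state lie? The transition state lies at 55% of the stretch of the path in which the bonds change.

How high is it? The calculation gives a barrier in electronic energy above the minimum at the reactant end of the path at ωB97M-V/def2-TZVP//B3LYP-D3(BJ)/def2-SVP in the gas phase that comes to 23.9 kcal/mol. Beside that stands a barrier in electronic energy above the minimum at the reactant end of the path at B3LYP-D3(BJ)/def2-SVP in the gas phase that comes to 21.7 kcal/mol. The blind forecast of 23.0 kcal/mol for the barrier in electronic energy above the minimum at the reactant end of the path at B3LYP-D3(BJ)/def2-SVP in the gas phase lies 1.3 kcal/mol over the calculated value and counts as a hit.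

Now the position of the transition state between the two ends: the blind forecast that the transition state would be early does not hold: judged by how far the bond change has come at the transition state, 59% (under 40% early, over 60% late), the transition state is central; the per cent of the stretch says where it lies on the way, which is another measure. On the shape of the energy profile, the blind forecast that the path would run in one stage holds: the path has a single stage.

Reading C9-C3 again, 96% into the stretch of the path in which the bonds change, the electronic energy at B3LYP-D3(BJ)/def2-SVP in the gas phase stands at 13.9 kcal/mol above the minimum at the reactant end of the path; C9-C3 is 2.55 Å long (bond order 0.10). At 96% of that stretch the path is not yet at its end: the energy there lies 11.9 kcal/mol above the minimum at the product end of the path. Between the two ends the calculation finds a reaction energy in electronic energy between the minima at the two ends of the path at B3LYP-D3(BJ)/def2-SVP in the gas phase that comes to 2.0 kcal/mol.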